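The two molecules are `C=C[N:3]=[N+:7]=[N-:5]` and `COC[CH:8]=[CH2:9]`, and the product is `C=C[N:3]1[N:7]=[N:5][CH2:9][C@@H:8]1COC`. In the azide, N3 carries a vinyl group and is bonded to the central N7, which is drawn with a positive formal charge. N7 is bonded in turn to the terminal N5, drawn with a negative formal charge. In the alkene, C8 bears one hydrogen and a methylene group that leads on to a methoxy group. C9 is the unsubstituted methylene end of the double bond.

What has to happen can be read off the product. N3-C8 forms and N5-C9 forms, so the substituted nitrogen ends up on the substituted carbon. The reacting atoms N3, N7, N5, C9 and C8 make up a ring of five atoms. C8-C9 drops to a single bond, and so does N3-N7. C8 becomes a stereocentre bearing the methoxymethyl group.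

Several things are open. Does the ring close in one go, or is there a stop on the way? Where on the path does the transition state lie? How high is it? And at which points do the two new bonds reach the middle of their change?

Two conventions are needed for what comes next. On the bonds, the bond orders are of Wiberg's kind, in the IAO basis. On the energies, unless something else is named, an energy here is an electronic energy at B3LYP-D3(BJ)/def2-SVP in the gas phase, and a barrier is counted from the complex of the two partners.

On the question of a stop on the way, the calculation finds that the path has a single stage.

Now the path itself, from the reactant end. The things to look at are the two gaps between nitrogen and carbon across which the ring will close. In the calculation, 2% into the stretch of the path in which the bonds change, the electronic energy at B3LYP-D3(BJ)/def2-SVP in the gas phase stands at 8.6 kcal/mol above the complex of the two partners; N3-C8 is 2.53 Å long (bond order 0.05), N5-C9 is 2.67 Å long (0.05).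

Where is the top of the path? The calculation finds that the transition state comes at 45% of the stretch of the path in which the bonds change. In the same calculation, judged by how far the bond changes have come, the transition state is early.

How high is that top? The path's own level gives a barrier of 16.9 kcal/mol in electronic energy above the complex of the two partners at B3LYP-D3(BJ)/def2-SVP in the gas phase. On the same geometries, the second level gives a barrier of 22.4 kcal/mol in electronic energy above the complex of the two partners at ωB97M-V/def2-TZVP//B3LYP-D3(BJ)/def2-SVP in the gas phase.

Where does each new bond reach the middle of its change? According to the calculation, N5-C9 reaches half of its change at 54% of the stretch of the path in which the bonds change. For the other new bond, N3-C8 reaches half of its change at 61% of that stretch.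

What remains is the product side of the path. The same two contacts are the ones to look at again, with the energy that goes with them. In the calculation, 76% into the stretch of the path in which the bonds change, the electronic energy at B3LYP-D3(BJ)/def2-SVP in the gas phase stands at 4.5 kcal/mol above the complex of the two partners; N3-C8 is 1.88 Å long (bond order 0.67), N5-C9 is 1.73 Å long (0.80).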